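How high is the barrier of this step, and which number should I quote when several are on offer?

Look first at what sits on the reacting atoms in `CO[C@@H:4]1[C:7](=O)[CH:6]=[C:5]1c1ccc(Br)cc1>>CO/[CH:4]=[C:5](/c1ccc(Br)cc1)[CH:6]=[C:7]=O`. The reactant has a four-membered ring. C4 is the saturated ring carbon, and it bears the methoxy group and one hydrogen. C5 bears the bromophenyl group, C6 bears one hydrogen, and C7 is the carbonyl carbon. Comparing the two sides, C4-C7 breaks, C4-C5 rises to a double bond, C6-C7 rises to a double bond, and C5-C6 drops to a single bond.

The step drawn here, read from left to right, is an electrocyclic ring opening of a cyclobutenone to a vinylketene.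

Before any number, consider what the structures suggested to a forecaster who saw none. The forecaster reasoned that a lone pair of the methoxy group could mix with the breaking bond and trim the barrier. The forecaster reasoned that opening the ring would roughly balance the cost of turning a ketone into a ketene, and it thought that conjugation with the methoxy and aryl groups would tip the balance toward the product.

Now for the height. Barriers are counted from the reactant at its lowest located minimum; unless something else is named they are given in electronic energy, in the gas phase, at ωB97M-V/def2-TZVP//B3LYP-D3(BJ)/def2-SVP. For this step the calculation gives a barrier of 37.3 kcal/mol in electronic energy above the reactant at its lowest located minimum at ωB97M-V/def2-TZVP//B3LYP-D3(BJ)/def2-SVP in the gas phase. The blind forecast of 26.0 kcal/mol for the barrier in electronic energy above the reactant at its lowest located minimum at ωB97M-V/def2-TZVP//B3LYP-D3(BJ)/def2-SVP in the gas phase came out 11.3 kcal/mol too low.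

That is one number for one saddle point, so let us walk through the kinds of energy, starting from the bare electronic energy. Next in line stands a barrier of 35.4 kcal/mol in electronic energy with zero-point energy above the reactant at its lowest located minimum at ωB97M-V/def2-TZVP//B3LYP-D3(BJ)/def2-SVP in the gas phase. One kind further on, the step has a barrier of 35.4 kcal/mol in enthalpy above the reactant at its lowest located minimum at ωB97M-V/def2-TZVP//B3LYP-D3(BJ)/def2-SVP in the gas phase. Then comes a barrier of 35.4 kcal/mol in free energy (harmonic, 1 atm) above the reactant at its lowest located minimum at ωB97M-V/def2-TZVP//B3LYP-D3(BJ)/def2-SVP in the gas phase.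

The treatment of low modes after Grimme gives each vibration an entropy between that of a harmonic oscillator and that of a free rotor, nearer the rotor the softer the vibration, while zero-point energy and enthalpy stay harmonic. With that treatment the step shows a barrier of 35.4 kcal/mol in free energy (low modes after Grimme, 1 atm) above the reactant at its lowest located minimum at ωB97M-V/def2-TZVP//B3LYP-D3(BJ)/def2-SVP in the gas phase. Going from electronic energy to free energy (low modes after Grimme, 1 atm) at B3LYP-D3(BJ)/def2-SVP in the gas phase lowers the barrier, counted from the reactant at its lowest located minimum, by 1.8 kcal/mol.

Then comes the standard state. In the low-mode treatment the step has a barrier of 35.4 kcal/mol in free energy (low modes after Grimme, 1 M) above the reactant at its lowest located minimum at ωB97M-V/def2-TZVP//B3LYP-D3(BJ)/def2-SVP in the gas phase. In the harmonic treatment it has a barrier of 35.4 kcal/mol in free energy (harmonic, 1 M) above the reactant at its lowest located minimum at ωB97M-V/def2-TZVP//B3LYP-D3(BJ)/def2-SVP in the gas phase.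

There remains the starting point of the count. Counted from the minimum at the reactant end of the path, the step has a barrier of 37.3 kcal/mol in electronic energy above the minimum at the reactant end of the path at ωB97M-V/def2-TZVP//B3LYP-D3(BJ)/def2-SVP in the gas phase.

Where does the step lead? The calculation reports a reaction energy in electronic energy between the minima at the two ends of the path at ωB97M-V/def2-TZVP//B3LYP-D3(BJ)/def2-SVP in the gas phase that comes to 3.7 kcal/mol. The step also has a reaction energy in electronic energy between the minima at the two ends of the path at B3LYP-D3(BJ)/def2-SVP in the gas phase that comes to 1.9 kcal/mol. It further shows a reaction energy in electronic energy between the separate, relaxed molecules of the two sides at ωB97M-V/def2-TZVP//B3LYP-D3(BJ)/def2-SVP in the gas phase that comes to -1.3 kcal/mol. On the reaction energy, the blind forecast of -2.0 kcal/mol for the reaction energy in electronic energy between the separate, relaxed molecules of the two sides at ωB97M-V/def2-TZVP//B3LYP-D3(BJ)/def2-SVP in the gas phase came out 0.7 kcal/mol too low, which counts as a hit.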